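Two bonds have to be made in `CC(=O)[C:7]#[N+:3][O-:4].CO[C@@H](C)[CH:9]=[O:5]>>CO[C@@H](C)[C@H:9]1[O:4][N:3]=[C:7](C(C)=O)[O:5]1`: C7-O5 and O4-C9. Nothing is drawn as broken outright, yet the drawing changes elsewhere too: O5-C9, the carbonyl bond of the aldehyde, drops to a single bond, and C7-N3, drawn triple on the left, is drawn double on the right.

What can be read off the structures with certainty? C7 carries the acetyl group and is bonded to N3, which carries O4. N3 bears the positive formal charge and O4 the negative one. C9 is the aldehyde carbon, and it carries the side chain with the methoxy group. On the right, C9, O4, N3, C7 and O5 stand in one ring of five atoms. As drawn, from left to right, this step is a 1,3-dipolar cycloaddition of a nitrile oxide to a carbonyl group.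

What has to be known about the calculation itself? The level at which the geometry was found, to begin with: the saddle point and the minima on both sides were optimised at B3LYP-D3(BJ)/def2-SVP, and each other level named here is a single point on those geometries. Two questions stand open. How high is the saddle point? And how far does that figure differ from one level to another?

A convention comes in here: barriers are counted from the separated molecules; unless something else is named they are given in electronic energy, in the gas phase, at B3LYP-D3(BJ)/def2-SVP. The calculation finds a barrier of 7.9 kcal/mol in electronic energy above the separated molecules at B3LYP-D3(BJ)/def2-SVP in the gas phase.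

A barrier is always a barrier at some level, and a sceptic asks for the others. The first single point to ask for gives a barrier of 13.6 kcal/mol in electronic energy above the separated molecules at B3LYP/def2-SVP//B3LYP-D3(BJ)/def2-SVP in the gas phase. A change of basis set on that level brings a barrier of 11.7 kcal/mol in electronic energy above the separated molecules at B3LYP/6-31G(d)//B3LYP-D3(BJ)/def2-SVP in the gas phase. Another functional, on the basis set of the geometry's own level, comes out at a barrier of 8.7 kcal/mol in electronic energy above the separated molecules at PBE0-D3(BJ)/def2-SVP//B3LYP-D3(BJ)/def2-SVP in the gas phase. One further functional on that basis set has a barrier of 11.6 kcal/mol in electronic energy above the separated molecules at ωB97X-D/def2-SVP//B3LYP-D3(BJ)/def2-SVP in the gas phase.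

What separates the two ends of the step? The answer at the geometry's own level is a reaction energy of -34.8 kcal/mol in electronic energy between the separate, relaxed molecules of the two sides at B3LYP-D3(BJ)/def2-SVP in the gas phase. The first single point has a reaction energy of -29.7 kcal/mol in electronic energy between the separate, relaxed molecules of the two sides at B3LYP/def2-SVP//B3LYP-D3(BJ)/def2-SVP in the gas phase. The change of basis set brings a reaction energy of -33.6 kcal/mol in electronic energy between the separate, relaxed molecules of the two sides at B3LYP/6-31G(d)//B3LYP-D3(BJ)/def2-SVP in the gas phase. The next functional gives a reaction energy of -40.3 kcal/mol in electronic energy between the separate, relaxed molecules of the two sides at PBE0-D3(BJ)/def2-SVP//B3LYP-D3(BJ)/def2-SVP in the gas phase. The last one gives a reaction energy of -39.7 kcal/mol in electronic energy between the separate, relaxed molecules of the two sides at ωB97X-D/def2-SVP//B3LYP-D3(BJ)/def2-SVP in the gas phase.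

How does each barrier stand against the geometry's own level? Taking the levels in the same order, going from B3LYP-D3(BJ)/def2-SVP to B3LYP/def2-SVP//B3LYP-D3(BJ)/def2-SVP, in electronic energy in the gas phase, raises the barrier, counted from the separated molecules, by 5.7 kcal/mol. For the next one, going from B3LYP-D3(BJ)/def2-SVP to B3LYP/6-31G(d)//B3LYP-D3(BJ)/def2-SVP, in electronic energy in the gas phase, raises the barrier, counted from the separated molecules, by 3.8 kcal/mol. Turning to the other functionals, going from B3LYP-D3(BJ)/def2-SVP to PBE0-D3(BJ)/def2-SVP//B3LYP-D3(BJ)/def2-SVP, in electronic energy in the gas phase, moves the barrier, counted from the separated molecules, by 0.8 kcal/mol, which counts as about the same. For the remaining level, going from B3LYP-D3(BJ)/def2-SVP to ωB97X-D/def2-SVP//B3LYP-D3(BJ)/def2-SVP, in electronic energy in the gas phase, raises the barrier, counted from the separated molecules, by 3.7 kcal/mol.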